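What do people mean by "the barrier" for this ring losing carbon dioxide, when one saddle point seems to carry so many numbers?

Let us begin with the drawing, and then work towards the numbers. Here is the step: `C[C@H:8]1[O:4][C:3](=O)[CH2:7][CH:2]=[C:9]1c1ccccc1F>>C/[CH:8]=[C:9](\c1ccccc1F)[CH:2]=[CH2:7].O=[C:3]=[O:4]`. The ring carbon C8 carries a methyl group and is bonded to the ring oxygen O4. Its neighbour C9 carries the fluorophenyl group and is double-bonded to C2. C3 is the carbonyl carbon, bonded to O4 and to the methylene carbon C7.

As drawn, from left to right, this step is a retro-hetero-Diels-Alder loss of carbon dioxide from a 3,6-dihydro-2-pyranone to a diene.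

Two bonds break, C7-C3 and C8-O4. C7-C2 and C9-C8 rise to double bonds, C2-C9 drops to a single bond, and O4-C3 rises to a double bond.

Before any calculation, what could one say from these structures? The forecaster reasoned that the climb should be demanding because two bonds would have to stretch. The forecaster expected the methyl group and the fluorophenyl group to pull the barrier down somewhat. The forecaster judged that the step should be slightly downhill in electronic energy, since the strong bonds lost would offset the very stable carbon dioxide.

Now we need a convention: barriers are counted from the reactant at its lowest located minimum; unless something else is named they are given in electronic energy, in the gas phase, at ωB97M-V/def2-TZVP//B3LYP-D3(BJ)/def2-SVP. On that footing the calculation gives a 41.4 kcal/mol barrier in electronic energy above the reactant at its lowest located minimum at ωB97M-V/def2-TZVP//B3LYP-D3(BJ)/def2-SVP in the gas phase.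

The blind forecast of 44.0 kcal/mol for the barrier in electronic energy above the reactant at its lowest located minimum at ωB97M-V/def2-TZVP//B3LYP-D3(BJ)/def2-SVP in the gas phase was 2.6 kcal/mol too high.

That is the bare electronic figure, and the other kinds of energy come one at a time. Next in line is a 38.7 kcal/mol barrier in electronic energy with zero-point energy above the reactant at its lowest located minimum at ωB97M-V/def2-TZVP//B3LYP-D3(BJ)/def2-SVP in the gas phase. Then comes a 39.0 kcal/mol barrier in enthalpy above the reactant at its lowest located minimum at ωB97M-V/def2-TZVP//B3LYP-D3(BJ)/def2-SVP in the gas phase.

The free energy of activation is the gap in free energy between the reactant and the saddle point, at a chosen temperature and standard state.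

Here the saddle point stands at a 38.8 kcal/mol barrier in free energy (harmonic, 1 atm) above the reactant at its lowest located minimum at ωB97M-V/def2-TZVP//B3LYP-D3(BJ)/def2-SVP in the gas phase. Changing the standard state gives a 38.8 kcal/mol barrier in free energy (harmonic, 1 M) above the reactant at its lowest located minimum at ωB97M-V/def2-TZVP//B3LYP-D3(BJ)/def2-SVP in the gas phase. Changing the treatment of the soft vibrations gives a 38.5 kcal/mol barrier in free energy (low modes after Grimme, 1 atm) above the reactant at its lowest located minimum at ωB97M-V/def2-TZVP//B3LYP-D3(BJ)/def2-SVP in the gas phase, and changing both gives a 38.5 kcal/mol barrier in free energy (low modes after Grimme, 1 M) above the reactant at its lowest located minimum at ωB97M-V/def2-TZVP//B3LYP-D3(BJ)/def2-SVP in the gas phase. The same move can be followed on the geometry's own method.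

Going from electronic energy to free energy (harmonic, 1 atm) at B3LYP-D3(BJ)/def2-SVP in the gas phase lowers the barrier, counted from the reactant at its lowest located minimum, by 2.6 kcal/mol.

Now let us change the method itself.

Keeping the structures of the saddle point and of the minima on both sides as B3LYP-D3(BJ)/def2-SVP gave them, the barrier in electronic energy above the reactant at its lowest located minimum in the gas phase is 35.9 kcal/mol at B3LYP-D3(BJ)/def2-SVP, 32.8 kcal/mol at B3LYP-D3(BJ)/def2-TZVP, 41.5 kcal/mol at M06-2X/6-311+G(d,p), 43.5 kcal/mol at ωB97X-D/def2-SVP and 41.4 kcal/mol at ωB97M-V/def2-TZVP.

Each of these can also be read as a shift from the starting method. First, in electronic energy in the gas phase, the change from B3LYP-D3(BJ)/def2-SVP to B3LYP-D3(BJ)/def2-TZVP//B3LYP-D3(BJ)/def2-SVP lowers the barrier, counted from the reactant at its lowest located minimum, by 3.1 kcal/mol. Next, in electronic energy in the gas phase, the change from B3LYP-D3(BJ)/def2-SVP to M06-2X/6-311+G(d,p)//B3LYP-D3(BJ)/def2-SVP raises the barrier, counted from the reactant at its lowest located minimum, by 5.6 kcal/mol. Finally, in electronic energy in the gas phase, the change from B3LYP-D3(BJ)/def2-SVP to ωB97X-D/def2-SVP//B3LYP-D3(BJ)/def2-SVP raises the barrier, counted from the reactant at its lowest located minimum, by 7.6 kcal/mol.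

And where does the step lead? The path has a reaction energy of 0.8 kcal/mol in electronic energy between the minima at the two ends of the path at B3LYP-D3(BJ)/def2-SVP in the gas phase. It also has a reaction energy of 2.0 kcal/mol in electronic energy between the minima at the two ends of the path at ωB97M-V/def2-TZVP//B3LYP-D3(BJ)/def2-SVP in the gas phase. The calculation adds a reaction energy of 3.4 kcal/mol in electronic energy between the separate, relaxed molecules of the two sides at ωB97M-V/def2-TZVP//B3LYP-D3(BJ)/def2-SVP in the gas phase.

The blind forecast of -8.0 kcal/mol for the reaction energy in electronic energy between the separate, relaxed molecules of the two sides at ωB97M-V/def2-TZVP//B3LYP-D3(BJ)/def2-SVP in the gas phase was 11.4 kcal/mol too low.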